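`COC(=O)[C:1]1=[CH:9]C[CH:8]=[CH:3]1.FC(F)[CH:4]=[O:6]`

Let us start with what is on the board: a five-membered carbon ring with the ester group on C1, with C9 and C3 next to C1, and an aldehyde whose C4 carries the difluoromethyl group: `COC(=O)[C:1]1=[CH:9]C[CH:8]=[CH:3]1.FC(F)[CH:4]=[O:6]>>COC(=O)[C:1]1=[CH:3][C@@H:8]2C[C@H:9]1[O:6][C@@H:4]2C(F)F`. C9 and C8 are the two ring carbons joined through the ring methylene, and each of them is the end of a ring double bond. The step drawn here, read from left to right, is a hetero-Diels-Alder reaction of a diene with a heterodienophile. Two bonds must form, C8-C4 and C9-O6. C4-O6 drops to a single bond, C8-C3 and C1-C9 each drop to a single bond, and C3-C1 rises to a double bond. At the transition state the reacting atoms form a ring of six atoms, and its shape is endo, with difluoromethyl as the reference group.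

So we ask: how high is this saddle point, and high above what? If the two partners form a complex, which number do we call the barrier? And does the number stay put when we keep the geometries and change the level?

We fix a convention before we write any energy: unless the sentence names something else, read every energy as electronic energy at ωB97M-V/def2-TZVP on geometries from B3LYP-D3(BJ)/def2-SVP in the gas phase and every barrier as measured from the separated molecules. For this saddle point the calculation gives a barrier that comes to 12.7 kcal/mol above the separated molecules, in electronic energy at ωB97M-V/def2-TZVP//B3LYP-D3(BJ)/def2-SVP in the gas phase.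

Now the starting point of the count. Two zeros are open to us: the two molecules apart, and the complex they form at the reactant end of the path. The complex gives the same saddle point a barrier that comes to 18.6 kcal/mol above the complex of the two partners, in electronic energy at ωB97M-V/def2-TZVP//B3LYP-D3(BJ)/def2-SVP in the gas phase. How far apart do the two zeros lie at the level that gave the geometries? Counted from the complex of the two partners the barrier in electronic energy at B3LYP-D3(BJ)/def2-SVP in the gas phase is 8.7 kcal/mol higher than counted from the separated molecules. One caution: in a basis of this size each partner borrows the other's basis functions once the two are close, which lowers the complex and the transition state by a few kcal/mol against the separated molecules (basis-set superposition).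

Next we go back to the separated molecules, hold every structure fixed and vary the level alone. Keeping the structures of the saddle point and of the minima on both sides as B3LYP-D3(BJ)/def2-SVP gave them, the barrier in electronic energy above the separated molecules in the gas phase is 8.9 kcal/mol at B3LYP-D3(BJ)/def2-SVP, 7.9 kcal/mol at B3LYP-D3(BJ)/6-31G(d), 11.8 kcal/mol at M06-2X/6-311+G(d,p), 5.8 kcal/mol at PBE0-D3(BJ)/def2-SVP and 12.7 kcal/mol at ωB97M-V/def2-TZVP.

Let us take the shifts one at a time, beginning with the same functional in another basis. Going from B3LYP-D3(BJ)/def2-SVP to B3LYP-D3(BJ)/6-31G(d)//B3LYP-D3(BJ)/def2-SVP, in electronic energy in the gas phase, moves the barrier, counted from the separated molecules, by 1.0 kcal/mol: the two values count as about the same. Now functional and basis both change. Going from B3LYP-D3(BJ)/def2-SVP to M06-2X/6-311+G(d,p)//B3LYP-D3(BJ)/def2-SVP, in electronic energy in the gas phase, raises the barrier, counted from the separated molecules, by 2.9 kcal/mol. Then we keep the basis and change the functional. Going from B3LYP-D3(BJ)/def2-SVP to PBE0-D3(BJ)/def2-SVP//B3LYP-D3(BJ)/def2-SVP, in electronic energy in the gas phase, lowers the barrier, counted from the separated molecules, by 3.1 kcal/mol.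

Where does the step lead? It leads to `COC(=O)C1=C[C@@H]2C[C@H]1O[C@@H]2C(F)F`. We find a reaction energy of -8.5 kcal/mol between the minima at the two ends of the path, in electronic energy at B3LYP-D3(BJ)/def2-SVP in the gas phase. We also find a reaction energy of -12.8 kcal/mol between the minima at the two ends of the path, in electronic energy at ωB97M-V/def2-TZVP//B3LYP-D3(BJ)/def2-SVP in the gas phase.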